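`C[N+:6](C)([O-:5])[CH2:2][C:9]#[C:4]c1ccoc1`

I keep seeing several numbers for the barrier of one and the same step, so which one is the barrier?

Let us take the structures first, and your question will come to us. In the reactant, N6 carries two methyl groups, the oxide oxygen O5 and the methylene carbon C2, with a positive formal charge on N6 and a negative one on O5. C2 is bonded to C9, one end of a carbon-carbon triple bond, and the other end, C4, carries a furan ring. Drawn in full, the step is `C[N+:6](C)([O-:5])[CH2:2][C:9]#[C:4]c1ccoc1>>C[N:6](C)[O:5][C:4](c1ccoc1)=[C:9]=[CH2:2]`. Reading across the arrow, C4-O5 forms and C2-N6 breaks. C9-C2 rises to a double bond, and C4-C9 is drawn double on the product side, where it was triple. The step drawn here, read from left to right, is a [2,3] shift of propargylamine N-oxides to O-allenyl hydroxylamines.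

Now the open questions. How high is the saddle point between these two structures? How does the number move with the kind of energy? And where does the count begin?

For all that comes next, energies are given in electronic energy at ωB97M-V/def2-TZVP//B3LYP-D3(BJ)/def2-SVP in the gas phase and a barrier is counted from the reactant at its lowest located minimum, unless something else is named. We begin with the bare energy, where the step has a barrier of 22.9 kcal/mol above the reactant at its lowest located minimum, in electronic energy at ωB97M-V/def2-TZVP//B3LYP-D3(BJ)/def2-SVP in the gas phase. The next kind brings in the vibrations at their zero point, and the step then has a barrier of 21.1 kcal/mol above the reactant at its lowest located minimum, in electronic energy with zero-point energy at ωB97M-V/def2-TZVP//B3LYP-D3(BJ)/def2-SVP in the gas phase.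

The enthalpy of activation is the heat taken up at constant pressure in going from the reactant to the transition state. For this step the calculation finds a barrier of 21.1 kcal/mol above the reactant at its lowest located minimum, in enthalpy at ωB97M-V/def2-TZVP//B3LYP-D3(BJ)/def2-SVP in the gas phase.

Free energy comes next, with a barrier of 21.6 kcal/mol above the reactant at its lowest located minimum, in free energy (harmonic, 1 atm) at ωB97M-V/def2-TZVP//B3LYP-D3(BJ)/def2-SVP in the gas phase. A different treatment of the low modes gives a barrier of 21.3 kcal/mol above the reactant at its lowest located minimum, in free energy (low modes after Grimme, 1 atm) at ωB97M-V/def2-TZVP//B3LYP-D3(BJ)/def2-SVP in the gas phase. The standard state is the remaining choice. For that choice we have a barrier of 21.6 kcal/mol above the reactant at its lowest located minimum, in free energy (harmonic, 1 M) at ωB97M-V/def2-TZVP//B3LYP-D3(BJ)/def2-SVP in the gas phase, and beside it a barrier of 21.3 kcal/mol above the reactant at its lowest located minimum, in free energy (low modes after Grimme, 1 M) at ωB97M-V/def2-TZVP//B3LYP-D3(BJ)/def2-SVP in the gas phase.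

Now the starting point of the count. The path has an end of its own on the reactant side, and a count can begin there too. The step then has a barrier of 20.2 kcal/mol above the minimum at the reactant end of the path, in electronic energy at ωB97M-V/def2-TZVP//B3LYP-D3(BJ)/def2-SVP in the gas phase.

Where does the step lead? The step has a reaction energy that comes to -15.8 kcal/mol between the minima at the two ends of the path, in electronic energy at ωB97M-V/def2-TZVP//B3LYP-D3(BJ)/def2-SVP in the gas phase. The step shows a reaction energy that comes to -21.9 kcal/mol between the minima at the two ends of the path, in electronic energy at B3LYP-D3(BJ)/def2-SVP in the gas phase.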